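`CCO/[CH:7]=[CH:5]/[CH2:1][B:4](C)C`

Which of B4-C1 and B4-C7 is made and which is broken in `CCO/[CH:7]=[CH:5]/[CH2:1][B:4](C)C>>CCO[C@@H:7]([CH:5]=[CH2:1])[B:4](C)C`?

As drawn, from left to right, this step is a 1,3-borotropic shift of an allylboron compound.

B4-C7 forms and B4-C1 breaks. Boron exchanges one carbon neighbour for another. Its two methyl groups stay in place on both sides of the arrow, and B4 has three carbon neighbours in each molecule.

What does the reactant hold at the reacting atoms? It is an open chain in which B4 is joined to C1, C1 to C5 and C5 to C7. C1 is a methylene carbon with two hydrogens, joined by single bonds to B4 and C5. C5 bears one hydrogen and has its double bond to C7. C7 bears one hydrogen and the ethoxy group, attached through its oxygen. The double bond is drawn trans, with the ethoxy group and C1 on opposite sides of it. No atom in the drawing bears a formal charge.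

What becomes of the carbon chain between the two boron sites? C1-C5 rises to a double bond and C5-C7 drops to a single bond. The ethyl and methyl groups take no part in any of these changes, and reactant and product are isomers.

What is new in the product? C1 is now a methylene end, free of boron. C7 has four different neighbours, namely hydrogen, the ethoxy oxygen, B4 and C5, and it is drawn as a stereocentre with one configuration.

On geometries from B3LYP-D3(BJ)/def2-SVP throughout: electronic energies in the gas phase, with barriers from the reactant at its lowest located minimum.

22.5 kcal/mol at B3LYP/def2-SVP, 19.5 kcal/mol at B3LYP-D3(BJ)/def2-SVP: this step's barrier moves by -3.0 kcal/mol between the two.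

That move has a median of -2.2 kcal/mol in its class (131 steps computed alike) and runs from -3.0 kcal/mol to -1.4 kcal/mol in eight of ten: this step lies at the lower edge of that span.

A next step of this class computed alike: its barrier at B3LYP/def2-SVP plus the class's median, give or take 0.8 kcal/mol, is what to expect at B3LYP-D3(BJ)/def2-SVP: it held in eight of ten or more of these steps.

For this step the sum is 20.3 kcal/mol and the barrier at B3LYP-D3(BJ)/def2-SVP 19.5 kcal/mol: 0.8 kcal/mol apart, within the allowance; with nothing added the two barriers lie 3.0 kcal/mol apart; this step is itself among the 131 steps counted.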